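A methoxy group and a methyl group stand beside the reacting atoms in `CO[C:1]([CH2:5][C@@H:2](C)[CH:3]=[CH2:7])=[CH2:4]>>CO[C:1](=[CH2:5])[CH2:4][CH2:7]/[CH:3]=[CH:2]\C`. In the left-hand structure the methoxy group sits on C1, which is doubly bonded to C4 and singly bonded to C5. The methyl group sits on C2, which is joined to C5 and to C3, and C3 is doubly bonded to C7. Read along the chain, C4, C1, C5, C2, C3 and C7 are six carbons with a double bond at each end. In the right-hand structure the methoxy group is still on C1, the methyl group is still on C2, and the double bond between C2 and C3 is cis. Comparing the two sides, C7-C4 forms and C2-C5 breaks. C3-C2 rises to a double bond and C5-C1 rises to a double bond, while C7-C3 drops to a single bond and C1-C4 drops to a single bond.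

The step drawn here, read from left to right, is a Cope rearrangement.

At the saddle point the calculation has these six atoms in a chair. The forecaster reasoned that the methoxy group on C1 would stabilise the delocalised transition state and lower the barrier below that of the bare hydrocarbon. One would expect the methyl group on C2 to ease cleavage of C2-C5 a little. The forecaster argued that the cis double bond would carry a penalty for that methyl group in this chair. The forecaster judged these effects against the barrier of a plain hydrocarbon.

For the energy of the whole step, the forecaster reasoned that the methoxy-bearing alkene would keep its substitution pattern. The main change should then be a terminal alkene becoming an internal one, and that should be favourable. The cis geometry and the loss of the branched carbon at C2 should offset part of that gain. The forecaster concluded that the step would release energy.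

The barrier of one saddle point can be quoted in several ways. Here the level is ωB97M-V/def2-TZVP//B3LYP-D3(BJ)/def2-SVP in the gas phase, energies are told in electronic energy and a barrier is measured from the reactant at its lowest located minimum, save where something else is named. For this saddle point the calculation gives a barrier of 43.3 kcal/mol above the reactant at its lowest located minimum, in electronic energy at ωB97M-V/def2-TZVP//B3LYP-D3(BJ)/def2-SVP in the gas phase. The blind forecast of 31.0 kcal/mol for the barrier in electronic energy above the reactant at its lowest located minimum at ωB97M-V/def2-TZVP//B3LYP-D3(BJ)/def2-SVP in the gas phase turned out 12.3 kcal/mol too low.

Other levels come next. One set of structures, the saddle point and the minima on both sides as optimised at B3LYP-D3(BJ)/def2-SVP, gives a barrier in electronic energy above the reactant at its lowest located minimum in the gas phase of 36.5 kcal/mol at B3LYP-D3(BJ)/def2-SVP, 38.2 kcal/mol at PBE0-D3(BJ)/def2-TZVP, 42.8 kcal/mol at ωB97X-D/def2-SVP and 43.3 kcal/mol at ωB97M-V/def2-TZVP. Set against the level of the geometries, in electronic energy in the gas phase, the change from B3LYP-D3(BJ)/def2-SVP to PBE0-D3(BJ)/def2-TZVP//B3LYP-D3(BJ)/def2-SVP raises the barrier, counted from the reactant at its lowest located minimum, by 1.7 kcal/mol. On the same footing, in electronic energy in the gas phase, the change from B3LYP-D3(BJ)/def2-SVP to ωB97X-D/def2-SVP//B3LYP-D3(BJ)/def2-SVP raises the barrier, counted from the reactant at its lowest located minimum, by 6.3 kcal/mol.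

Solvent models come last. Going from the gas phase to a conductor-like polarizable continuum model of toluene at B3LYP-D3(BJ)/def2-SVP, in electronic energy, moves the barrier, counted from the reactant at its lowest located minimum, by 0.1 kcal/mol: the two values count as about the same. Going from the gas phase to the SMD (solvation model based on density) continuum model of toluene at B3LYP-D3(BJ)/def2-SVP, in electronic energy, moves the barrier, counted from the reactant at its lowest located minimum, by 0.3 kcal/mol: the two values count as about the same. In the same way, going from the gas phase to a conductor-like polarizable continuum model of acetonitrile at B3LYP-D3(BJ)/def2-SVP, in electronic energy, moves the barrier, counted from the reactant at its lowest located minimum, by 0.2 kcal/mol: the two values count as about the same. Going from the gas phase to the SMD (solvation model based on density) continuum model of acetonitrile at B3LYP-D3(BJ)/def2-SVP, in electronic energy, moves the barrier, counted from the reactant at its lowest located minimum, by 0.5 kcal/mol: the two values count as about the same.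

What remains is where the step leads. The step shows a 2.5 kcal/mol reaction energy between the minima at the two ends of the path, in electronic energy at ωB97M-V/def2-TZVP//B3LYP-D3(BJ)/def2-SVP in the gas phase. The calculation also has a 1.8 kcal/mol reaction energy between the minima at the two ends of the path, in electronic energy at B3LYP-D3(BJ)/def2-SVP in the gas phase. Beside it stands a 0.1 kcal/mol reaction energy between the reactant and the product, each at its lowest located minimum, in electronic energy at ωB97M-V/def2-TZVP//B3LYP-D3(BJ)/def2-SVP in the gas phase. On the energy of the whole step, the blind forecast of -3.5 kcal/mol for the reaction energy in electronic energy between the reactant and the product, each at its lowest located minimum at ωB97M-V/def2-TZVP//B3LYP-D3(BJ)/def2-SVP in the gas phase turned out 3.6 kcal/mol too low.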